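`CC1=CC(=O)[C@@]2(O[C@@H]2[C:3](CC(C)C)=[O:1])C(=O)N1C.[RuH:6]<-1<-2<-3<-4<-56(<-[cH]7[c]5(C)[cH]4[c]1(C)[cH]2[c]37C)<-[NH:5](CC[O]6)C`

The groups next to the metal Ru6, and the epoxy ketone they meet, appear in this step: `CC1=CC(=O)[C@@]2(O[C@@H]2[C:3](CC(C)C)=[O:1])C(=O)N1C.[RuH:6]<-1<-2<-3<-4<-56(<-[cH]7[c]5(C)[cH]4[c]1(C)[cH]2[c]37C)<-[NH:5](CC[O]6)C>>CC1=CC(=O)[C@@]2(O[C@@H]2[C@H:3](CC(C)C)[OH:1])C(=O)N1C.[Ru:6]<-1<-2<-3<-4<-56(<-[c]7([cH]1[c]5([cH]4[c]2(C)[cH]37)C)C)[N:5](C)CC[O]6`. The ligands of Ru6 at the start include mesitylene and an amino alkoxide. Ru6 also holds the hydride H6, and its nitrogen N5 carries H5 and a methyl group, with an ethylene link joining N5 to the alkoxide oxygen. In the partner, the carbonyl C3-O1 stands between an isobutyl group and an epoxide, and the epoxide shares a carbon with a lactam ring. In kind, the step is a transfer of two hydrogens, one from ruthenium and one from nitrogen, to a carbonyl group. By the drawing, C3-H6 and O1-H5 form, and Ru6-H6 and N5-H5 break. In the product form, C3 carries the former H6 and the hydroxyl group O1-H5, Ru6 holds an amido nitrogen, and the epoxide and lactam ring remain intact. The coordinates and energies rest on OrbMol v2 (a neural network potential). The two molecules form one complex at the start and at the end.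

The forecaster was given the structures, the type of step, the method and a remark on the start, and no number. The forecaster judged the mesitylene ring a rich, firmly held spectator that pushed electron density onto the metal and made H6 properly hydridic. It reasoned that the amino alkoxide held N5-H5 rigidly beside Ru6-H6, and that the alkoxide oxygen and the nitrogen would stabilise the unsaturated amido product by donating into the vacated site. It judged the carbonyl unusually electrophilic, with the electron-withdrawing epoxide oxygen nearby and further pull from the ring beyond, and it expected C3 to accept hydride readily and O1 to take a hydrogen bond from H5 in the starting minimum. It expected an early, asynchronous saddle point with hydride moving ahead of the proton, and it reasoned that electronic energies counted from the associated minimum would give a small barrier. It judged the exchange of bonds normally close to thermoneutral, and it reasoned that the activated ketone and a hydrogen bond from the new hydroxyl to the amido nitrogen would tip the step moderately downhill. It expected C3-H6 to stay long at the saddle point and Ru6-H6 to stretch only a little.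

The calculated path runs from the reactant form to the product form. OrbMol v2 approximates ωB97M-V/def2-TZVPD; a small network taught at that level on similar steps corrected the electronic energies. Zero-point energy is missing from the electronic energies, while a hydrogen moves in this step. The measure is gas-phase electronic energy, from the starting form. The path crosses a saddle point 14.9 kcal/mol above the start. The barrier counts from a single arrangement and conformer of the partners, and a lower one may exist. On the barrier the forecaster offered 6.0 kcal/mol, which is 8.9 kcal/mol too low. The step ends 4.5 kcal/mol above its start. The product form faces a barrier of 10.4 kcal/mol for the way back. The forecast of -4.0 kcal/mol for end minus start turned out 8.5 kcal/mol too low. The hydride H6 travels between Ru6 and C3. C3-H6 is 1.20 Å in the transition structure, and Ru6-H6 stands at 1.91 Å at the saddle. For C3-H6 at the saddle the forecast stood at 1.72 Å, 0.52 Å too long, and for Ru6-H6 in the transition state the guess was 1.68 Å, 0.23 Å too short. The hydrogen H5 travels between N5 and O1. At the transition state N5-H5 measures 1.13 Å, and O1-H5 is 1.40 Å at the saddle. The atoms that stay in place complete the geometry: O1-C3 is 1.33 Å at the saddle, and at the saddle point Ru6-N5 measures 2.11 Å. At the transition state the angle Ru6-H6-C3 comes to 155°, and at the saddle point the angle N5-H5-O1 comes to 169°. At the transition state the hydride lies nearer to carbon than to the metal but still bridges both, and the proton is on the move. A stop on the way, at an ion pair in which only the hydride has moved, is not ruled out by this method, and it would mean a second saddle point. No bond lengths are given for the start and the end, as too few were checked. Just this one step of the cycle was computed.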